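Start with the groups at the reacting atoms in `C/[N+:1]([CH2-:7])=[CH:8]/[C:6](C)=O.FC(F)(F)[CH:9]=[CH2:4]>>C[N:1]1[CH2:7][CH2:4][C@@H:9](C(F)(F)F)[C@H:8]1[C:6](C)=O`. The step drawn here, read from left to right, is a 1,3-dipolar cycloaddition of an azomethine ylide to an alkene. In the ylide `[CH2-:7]/[N+:1](C)=[CH:8]\[C:6](C)=O`, N1 carries a methyl group and a formal positive charge. C7 is a methylene end with a formal negative charge. C8 carries one hydrogen and an acetyl group, attached through the carbonyl carbon C6, and it is joined to N1 by a double bond. In the alkene `[CH2:4]=[CH:9]C(F)(F)F`, C9 carries one hydrogen and a trifluoromethyl group, and C4 is a methylene end. The product `C[C:6](=O)[C@@H:8]1[C@H:9](C(F)(F)F)[CH2:4][CH2:7][N:1]1C` is a neutral pyrrolidine, a saturated five-membered ring that holds one nitrogen. Two bonds form: C8-C9 and C7-C4. C9-C4 drops to a single bond. The double bond that joins N1 to C8 in the ylide is a single bond in the product, and the formal charges are gone. C8 and C9 are neighbouring ring carbons, each drawn with a defined configuration. Reaction energies are differences between the separate, relaxed molecules of the two sides; the comparison is of electronic energies in the gas phase; both levels are run on one set of geometries, from B3LYP-D3(BJ)/def2-SVP. The reaction energy of this step is -54.3 kcal/mol at M06-2X/def2-TZVP, -57.8 kcal/mol at ωB97M-V/def2-TZVP; that is a shift of -3.5 kcal/mol. For this class (449 counted steps), the same change of level shifts the reaction energy by -4.5 kcal/mol in the median, by -5.3 kcal/mol to -3.6 kcal/mol in eight of ten; this step, one of those counted, lies over that span. Given a further step of the class, the reaction energy at ωB97M-V/def2-TZVP is estimated as the one at M06-2X/def2-TZVP less 4.5 kcal/mol; 0.9 kcal/mol is the margin, as far as that span reaches from the median; that margin is on the change of level alone. On this step: -54.3 kcal/mol less 4.5 kcal/mol gives -58.8 kcal/mol, against -57.8 kcal/mol at ωB97M-V/def2-TZVP; the two values lie 1.0 kcal/mol apart, outside the margin.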